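Asked about the step `C[C:10](=[O:3])[C:9](c1ncco1)=[C:8]=[O:6].C1C[C:5](=[O:4])C1>>C[C:10]1=[C:9](c2ncco2)[C:8](=[O:6])[O:4][C:5]2(CCC2)[O:3]1`, state how high its barrier is, how long the two forming bonds are at the transition state and what kind of transition state it is.

The forecaster could see the structures, the bonds that change, the level and the medium, but it could see no number from the calculation. The drawing itself offers a good deal. As drawn, from left to right, this step is a [4+2] cycloaddition of an alpha-oxoketene with a carbonyl compound to a 1,3-dioxin-4-one. Partner A is `C[C:10](=[O:3])[C:9](=[C:8]=[O:6])c1ncco1`, which bears O3, O6, C8, C9 and C10, and partner B is `[O:4]=[C:5]1CCC1`, which bears O4 and C5. In partner A, C9 bears the oxazole ring and the acetyl carbon C10, which carries O3 and a methyl group. C8 is the central carbon of the ketene unit, doubly bonded to both C9 and O6. The atoms O3, C10, C9 and C8 make a chain of four, and C5 and O4 are the carbonyl pair of the four-membered ring in partner B. Two bonds form, O3-C5 and C8-O4. As drawn, O3-C10 drops to a single bond, C9-C8 drops to a single bond, C5-O4 drops to a single bond and C10-C9 rises to a double bond. The product `CC1=C(c2ncco2)C(=O)OC2(CCC2)O1` holds a six-membered ring with two ring oxygens, and one of its carbons is shared with the four-membered ring.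

The forecaster reasoned that C8 was strongly electrophilic and that O4 was the nucleophilic end of the carbonyl group. It thought that the acetyl group and the oxazole ring would pull electron density away and activate the ketene further. It expected O4 to attack C8 in the plane of the ketene, and it expected C8-O4 to be the more advanced bond at the transition state. The forecaster expected O3-C5 to trail, since C5 would have to pyramidalize and accept a weakly nucleophilic oxygen. The forecaster argued that an in-plane addition would need little orbital reorganization and would lose little conjugation, and that this should keep the barrier down. The forecaster pictured C8-O4 already fairly short at the transition state and O3-C5 still long. It judged the geometry to be roughly halfway along, so it concluded that the transition state was central.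

Now to the calculation, beginning with the geometry of the saddle point. The optimised structure has C8-O4 measuring 1.98 Å at the transition state; the forecast of 1.80 Å for C8-O4 was 0.18 Å too short. The second forming bond appears as O3-C5 measuring 2.33 Å. The forecast of 2.15 Å for O3-C5 was 0.18 Å too short. Next come C8-O4 measuring 1.38 Å at the product end of the path and O3-C5 measuring 1.43 Å.

The energies are the next matter. The level is ωB97M-V/def2-TZVP//B3LYP-D3(BJ)/def2-SVP in the gas phase and the energies are given in electronic energy, unless something else is named; a barrier is counted from the complex of the two partners. For the separate molecules, the calculation places the HOMO of partner A at -6.5 eV at B3LYP-D3(BJ)/def2-SVP and the LUMO of partner A at -1.9 eV at B3LYP-D3(BJ)/def2-SVP. The other partner has the HOMO of partner B at -6.8 eV at B3LYP-D3(BJ)/def2-SVP and the LUMO of partner B at -0.8 eV at B3LYP-D3(BJ)/def2-SVP. Between these orbitals, the gap from the HOMO of partner B to the LUMO of partner A at B3LYP-D3(BJ)/def2-SVP, 4.9 eV, is smaller than the gap from the HOMO of partner A to the LUMO of partner B at B3LYP-D3(BJ)/def2-SVP, 5.7 eV. Reaching the shapes of the saddle point has a price. The electronic distortion energy of partner A at B3LYP-D3(BJ)/def2-SVP in the gas phase, 17.3 kcal/mol, is larger than that of partner B, 1.6 kcal/mol. Against this cost stands an electronic interaction energy of -19.6 kcal/mol between the two distorted partners at the transition state at B3LYP-D3(BJ)/def2-SVP in the gas phase. The step as a whole shows a barrier in electronic energy above the complex of the two partners at ωB97M-V/def2-TZVP//B3LYP-D3(BJ)/def2-SVP in the gas phase that comes to 11.2 kcal/mol. The blind forecast of 14.0 kcal/mol for the barrier in electronic energy above the complex of the two partners at ωB97M-V/def2-TZVP//B3LYP-D3(BJ)/def2-SVP in the gas phase was 2.8 kcal/mol too high. The path ends with a reaction energy in electronic energy between the minima at the two ends of the path at ωB97M-V/def2-TZVP//B3LYP-D3(BJ)/def2-SVP in the gas phase that comes to -21.8 kcal/mol.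

The last question concerns the look of the transition state. Bond orders are Wiberg bond orders in the IAO basis and charges are IAO charges, at B3LYP-D3(BJ)/def2-SVP. The two forming bonds appear there as C8-O4 with a bond order of 0.28 at the transition state and O3-C5 with a bond order of 0.09. Within partner A, the structure has C10-C9 with a bond order of 1.11, O3-C10 with a bond order of 1.69 and C9-C8 with a bond order of 1.39. Measured against the whole path, C8-O4 stands at 28% of its change in bond order, and O3-C5 stands at 10% of its change in bond order. The two forming bonds have made 19% of their change in bond order on average. The blind forecast that the transition state would be central does not hold: this is an early transition state.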